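`O=[S:6]1(=O)[CH2:8][CH:9]=[CH:2][C:5](c2ccccc2F)=[CH:4][CH2:10]1`

C8-S6 and C10-S6 are the bonds to watch in `O=[S:6]1(=O)[CH2:8][CH:9]=[CH:2][C:5](c2ccccc2F)=[CH:4][CH2:10]1>>O=[S:6]=O.Fc1ccccc1/[C:5](=[CH:2]/[CH:9]=[CH2:8])[CH:4]=[CH2:10]`. Both break, and no bond forms between atoms that start out apart: the six carbons C8, C9, C2, C5, C4 and C10 are already linked in that order in the reactant. The reactant, `O=[S:6]1(=O)[CH2:8][CH:9]=[CH:2][C:5](c2ccccc2F)=[CH:4][CH2:10]1`, is a seven-membered ring with one sulfur in it. Walking round it from the sulfur gives S6, C8, C9, C2, C5, C4, C10, and back to S6. In that ring, C9-C2 and C5-C4 are drawn double; C8-C9, C2-C5 and C4-C10 are drawn single. S6 carries two doubly bonded oxygens. On the other side of the arrow stand sulfur dioxide, `O=S=O`, and an open carbon chain, `C=C/C=C(\C=C)c1ccccc1F`. As drawn, from left to right, this step is a cheletropic loss of sulfur dioxide from a 2,7-dihydrothiepine 1,1-dioxide to a hexa-1,3,5-triene whose middle double bond is cis along the chain.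

Now the bookkeeping, going along the chain. Once S6 is out, C8 and C10 are the two chain ends. C8-C9 rises to a double bond. C9-C2 drops to a single bond. C2-C5 rises to a double bond. C5-C4 drops to a single bond. C4-C10 rises to a double bond. So the drawn double bonds of the ring have moved along by one position, and the chain in the product alternates double, single, double, single, double from C8 to C10.

What sits on the reacting atoms: C8 and C10 are both methylene carbons, each bonded to S6 and to one ring carbon, with two hydrogens apiece. Neither carries any other group. Their neighbours C9 and C4 each carry one hydrogen. The one substituent on the carbon skeleton stands on C5: a phenyl ring with a fluorine on the ring carbon next to the point of attachment. C2 also carries one hydrogen. C5 lies two bonds from C10 along the ring and three bonds from C8, so the two carbons on S6 are different as drawn. In the product this aryl group is still on C5, which is now one end of the middle double bond, C2-C5. The two oxygens on S6 stay on it from start to finish.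

At B3LYP-D3(BJ)/def2-SVP in the gas phase: electronic energies, counted from the minimum at the reactant end of the path; a bond's progress is the share made of its change in Wiberg bond order between the path's two ends. 20.6 kcal/mol is the barrier, +14.5 kcal/mol the reaction energy. At the saddle point C8-S6 measures 2.27 Å (bond order 0.32) and C10-S6 measures 2.54 Å (bond order 0.18). 67%: so far, on the mean, the two breaking bonds have come at the saddle point; over 106 steps of the class, computed alike, the median is 64%, and the middle eight tenths run from 59% to 67%: this step lies at the upper edge of that span, within a point of its end. Halved at the median of their reaction energies, +12.3 kcal/mol, these steps show a median of 63% at the saddle points of the less uphill half and of 65% in the other half: 2 points apart, the less uphill half the less far along, but step by step the tie is weak (a correlation of +0.47 between reaction energy and progress; under +0.50): in this class the two halves do not part clearly; this step is of the more uphill half. Three classes computed alike, in the order of their median reaction energies, each with that median and with the median of how far the bonds have come at its saddle points: 158 steps of the kind a 1,3-dipolar cycloaddition of a nitrile oxide to an alkyne: -76.0 kcal/mol, 18%; 53 steps of the kind a [2+2] cycloaddition of a ketene with an alkene to a cyclobutanone: -28.4 kcal/mol, 41%; this step's own class, 106 steps: +12.3 kcal/mol, 64%. Within 5 points of the median of this step's class: there lie eight of ten or more of its steps, and so much a next step of the class has to allow for. With the geometries unchanged, a better level, ωB97M-V/def2-TZVP, gives this step a barrier of 37.7 kcal/mol and a reaction energy of +24.8 kcal/mol. At ωB97M-V/def2-TZVP the median reaction energy for this step's class would be about +22 kcal/mol in place of +12.3 kcal/mol.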